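What could the forecaster see, and what stayed hidden from it? It could see the structures, the bonds that change, the level and the medium. It could see no number of the calculation. The reaction as drawn is `C[C:7]([O:5][C@H:2](C1CCCC1)[CH:4]=[CH2:8])=[NH:6]>>C[C:7](=[O:5])[NH:6][CH2:8]/[CH:4]=[CH:2]/C1CCCC1`. As drawn, from left to right, this step is a [3,3]-sigmatropic rearrangement of an allylic imidate to an amide (the Overman type). On the left, O5 is bonded to C7 and to C2; C2 bears the cyclopentyl ring and the alkene arm of C4 and C8, and C7 bears a methyl group and the double bond to N6. On the right, N6 is bonded to C7 and to C8, C7 bears the double bond to O5, and the alkene now lies between C2 and C4. N6-C8 forms and O5-C2 breaks. C7-O5 rises to a double bond and N6-C7 drops to a single bond. C2-C4 rises to a double bond and C4-C8 drops to a single bond. A drawing gives neither a height nor a distance. Three things have to be known: how high the climb is, how long the two bonds are at the saddle point, and where that saddle point stands between the two ends.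

The forecaster reasoned that swapping a carbon-nitrogen double bond for the carbon-oxygen double bond of an amide would make the step strongly exothermic. It concluded that the transition state should be early. It reasoned that the cyclic array would partly disrupt the allylic and imidate pi systems, and that this would make the step demanding. The forecaster thought that donation from N6 into the breaking bond should ease the barrier somewhat. It expected the secondary carbon C2 to stabilise partial positive charge and to ease the barrier further. The barrier should then lie at the lower end of what this uncatalysed step could demand. The forecaster pictured a dissociative saddle point, with O5-C2 stretched and N6-C8 still long.

Are the two ends joined by one event, or does something sit between them? The path has a single stage. Is the structure at the top a genuine saddle point? The optimised structure has a single imaginary frequency of 426i cm-1. Its reacting atoms form a ring of six atoms, and that ring is a chair.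

Energies come next, and their terms have to be fixed. The setting, unless another is named: enthalpy, ωB97M-V/def2-TZVP//B3LYP-D3(BJ)/def2-SVP, the gas phase, with a barrier measured from the minimum at the reactant end of the path. For the whole step the calculation gives a reaction energy of -14.1 kcal/mol at ωB97M-V/def2-TZVP//B3LYP-D3(BJ)/def2-SVP in the gas phase, in enthalpy, between the minima at the two ends of the path. How high is the climb on the way there? It comes out as a barrier of 38.0 kcal/mol at ωB97M-V/def2-TZVP//B3LYP-D3(BJ)/def2-SVP in the gas phase, in enthalpy, above the minimum at the reactant end of the path. The blind forecast of 27.0 kcal/mol for the barrier in enthalpy above the minimum at the reactant end of the path at ωB97M-V/def2-TZVP//B3LYP-D3(BJ)/def2-SVP in the gas phase was 11.0 kcal/mol too low.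

What of the bond that breaks, how far has it stretched at the top? The computed path runs from O5-C2 at 1.45 Å at the reactant end of the path to O5-C2 at 1.95 Å at the transition state. The forecast of 2.00 Å for O5-C2 was 0.05 Å too long, which counts as a hit. And the bond that forms, how far apart are its atoms? The optimised structures have N6-C8 at 1.45 Å at the product end of the path and N6-C8 at 2.17 Å at the transition state. The forecast of 2.30 Å for N6-C8 was 0.13 Å too long, which counts as a hit.

Where, then, does the saddle point stand between the two ends? Distances alone give no scale for that question, so bond orders have to be brought in. Bond orders are Wiberg bond orders in the IAO basis and charges are IAO charges, at B3LYP-D3(BJ)/def2-SVP. The bonds that only change their order come as two pairs: the calculation has a bond order of 1.34 for C7-O5 at the transition state beside a bond order of 1.55 for N6-C7, and it has a bond order of 1.35 for C2-C4 beside a bond order of 1.54 for C4-C8. What has happened to the charges on the atoms of the ring? The calculation sets a charge of -0.35 e on O5 at the reactant end of the path beside a charge of -0.47 e on O5 at the transition state. It sets a charge of -0.51 e on N6 at the reactant end of the path beside a charge of -0.46 e on N6 at the transition state. It also sets a charge of -0.27 e on C8 at the reactant end of the path beside a charge of -0.15 e on C8 at the transition state. Which motion carries the molecule across the top? Of the stretching of the two forming and breaking bonds in the imaginary mode, N6-C8 makes up 56%. That leaves the two bonds that form and break, each measured against its whole change. The calculation shows a bond order of 0.32 for N6-C8 at the transition state beside a bond order of 0.39 for O5-C2. N6-C8 has made 32% of its change in bond order, and O5-C2 has made 56% of its change in bond order. On average the two forming and breaking bonds stand at 44% of their change in bond order. The blind forecast that the transition state would be early does not hold: the saddle point is central.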